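How high is the barrier of the step `C[CH:3]=[O:4].C/[CH:9]=[CH:6]\O>>C[CH:3]1[O:4][CH:6](O)[CH:9]1C`, and how far does that number differ from one level of theory to another?

Two bonds have to be made, C3-C9 and O4-C6. No bond is broken outright: C3-O4 drops to a single bond, and C6-C9 drops to a single bond. In the drawn product, C3, O4, C6 and C9 make up a four-membered ring, with the hydroxyl group on C6 and a methyl group on each of C3 and C9. The carbonyl carbon C3 ends up bonded to C9, and the carbonyl oxygen O4 ends up bonded to C6, the carbon that carries the hydroxyl group. At the saddle point, the reacting atoms form a ring of four atoms.

The saddle point and the minima on both sides were optimised at B3LYP-D3(BJ)/def2-SVP, and every other level is a single point on those geometries. What does the barrier come to at the level of the geometry? What does a move to B3LYP/def2-SVP do to that number, and what does a move to M06-2X/def2-TZVP do? What barrier does ωB97M-V/def2-TZVP give?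

For the energies, what follows is electronic energy at B3LYP-D3(BJ)/def2-SVP in the gas phase wherever nothing else is named, with each barrier counted from the separated molecules. Take the shifts before the barriers, beginning with the level that has the same basis set. Going from B3LYP-D3(BJ)/def2-SVP to B3LYP/def2-SVP//B3LYP-D3(BJ)/def2-SVP, in electronic energy in the gas phase, raises the barrier, counted from the separated molecules, by 5.1 kcal/mol. Next in line is a level with another functional and another basis set: going from B3LYP-D3(BJ)/def2-SVP to M06-2X/def2-TZVP//B3LYP-D3(BJ)/def2-SVP, in electronic energy in the gas phase, raises the barrier, counted from the separated molecules, by 2.4 kcal/mol.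

Now the barriers themselves, in the same order of levels, with ωB97M-V/def2-TZVP at the end. Keeping the structures of the saddle point and of the minima on both sides as B3LYP-D3(BJ)/def2-SVP gave them, the barrier in electronic energy above the separated molecules in the gas phase is 41.8 kcal/mol at B3LYP-D3(BJ)/def2-SVP, 46.9 kcal/mol at B3LYP/def2-SVP, 44.2 kcal/mol at M06-2X/def2-TZVP and 42.9 kcal/mol at ωB97M-V/def2-TZVP.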